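Formyl member: `CO[C@H:5]1[CH:1]=[C:6](C=O)[C:7]1=O>>CO/[CH:5]=[CH:1]\[C:6](C=O)=[C:7]=O`

Isopropyl member: `CO[C@@H:5]1[CH:1]=[C:6](C(C)C)[C:7]1=O>>CO/[CH:5]=[CH:1]\[C:6](C(C)C)=[C:7]=O`

The two reactions shown share their class: either one, taken from left to right as drawn, is an electrocyclic ring opening of a cyclobutenone to a vinylketene.

The single change between the two structures is the group on C6: a formyl group in the formyl member, an isopropyl group in the isopropyl member. On the left-hand side of each reaction stands a cyclobutenone, a four-membered carbon ring with one ketone carbonyl and one ring double bond. Around that ring, C5 carries a methoxy group and a hydrogen, C1 carries a hydrogen, C6 carries the changed group, and C7 is the ketone carbon, bonded to both C6 and C5. On the right-hand side of each reaction stands an open-chain vinylketene, with the methoxy group on the vinyl end at C5 and the ketene unit made up of C6, C7 and the oxygen on C7. The bond changes are the same for both members. C7-C5 breaks, and the ring is gone. C1-C5 rises to a double bond. C7-C6 rises to a double bond. C6-C1 drops to a single bond. On both sides of both reactions the changed group stands directly on C6, itself an atom whose bonds change.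

The four numbers rest on the structures optimised at B3LYP-D3(BJ)/def2-SVP; both reaction energies are defined alike: the difference between the reactant and the product, each at its lowest located minimum, with the left-hand side subtracted; reaction energies are ranked with their signs, the more negative being the lower, and not ranked at 1.0 kcal/mol or less apart; the four reaction energies are electronic energies, computed for the gas phase.

Taken at B3LYP/def2-SVP, the reaction energy is -19.5 kcal/mol in the formyl member's case and -4.1 kcal/mol in the isopropyl member's: a difference of 15.4 kcal/mol, and the formyl member lies lower.

For the reaction energy at B3LYP-D3(BJ)/def2-SVP the calculation returns -19.8 kcal/mol for the formyl member and -4.6 kcal/mol for the isopropyl member: the formyl member is lower in reaction energy by 15.2 kcal/mol.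

The isopropyl member's reaction energy less the formyl member's equals the energy of an exchange on paper, in which the isopropyl member's reaction runs forwards and the formyl member's backwards.

Putting B3LYP-D3(BJ)/def2-SVP in place of B3LYP/def2-SVP shifts the formyl member's reaction energy by -0.3 kcal/mol and the isopropyl member's by -0.5 kcal/mol; with its sign, the difference is +15.4 kcal/mol before and +15.2 kcal/mol after the change, 0.2 kcal/mol apart.

Within the class (350 counted pairs from 307 reactions), a pair's difference changes by a median of 0.4 kcal/mol, against 0.6 kcal/mol for a reaction energy alone, both as sizes; in eight pairs out of ten the change is 0.8 kcal/mol or less; a lower member is named at B3LYP/def2-SVP in 253 pairs; at B3LYP-D3(BJ)/def2-SVP that member stays lower in 238, gives way in none, and the call is too close in 15; the pairs counted for the class include this pair.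

For a pair of the class that was not counted, carry the difference at B3LYP/def2-SVP over unchanged; eight times out of ten the difference at B3LYP-D3(BJ)/def2-SVP lies within 0.8 kcal/mol of that; in 238 of the 253 ranked pairs the lower member stays the same; a difference changes by 0.4 kcal/mol in the median, a reaction energy on its own shifts by 0.6 kcal/mol: more, though not twice as much; what is measured is the change of level, not the error of either level.

For this pair the rule is off by 0.2 kcal/mol, a miss within the 0.8 kcal/mol that covers eight pairs in ten; and the formyl member keeps the lower reaction energy from B3LYP/def2-SVP to B3LYP-D3(BJ)/def2-SVP.

How often such an estimate holds was counted on some computed cases of the class; for further cases it may hold less often.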